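How far along its path does the saddle point of this step lie, and does the step go with its class?

Begin at the reactant end of the path, before any bond has started to change. The whole step as drawn runs `C[C@]1(C2CC2)C[C@H:6]2[CH:9]=[N:1][C@:4]1(C)[N:3]=[N:7]2>>C[C@]1(C2CC2)C[CH:6]=[CH:9][N:1]=[C:4]1C.[N:7]#[N:3]`. As drawn, from left to right, this step is a retro-Diels-Alder loss of dinitrogen from the bicyclic adduct of an azine and an alkene.

Take the reactant apart by eye. It is one molecule with two bridgehead atoms, the carbons C4 and C6, and three bridges of two atoms each run between them. One bridge is the pair of nitrogens N3 and N7, joined by a double bond, with N3 on C4 and N7 on C6. Another bridge is N1 and C9, also joined by a double bond, with N1 on C4 and C9 on C6. The third bridge is all carbon: a quaternary carbon on C4 and a methylene group on C6. Any two bridges close a six-membered ring with the bridgeheads, so the drawn reactant holds three such rings.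

Now look at what sits on the atoms that react. C4 carries a methyl group and no hydrogen. C6 carries one hydrogen, and so does C9. N1, N3 and N7 carry nothing beyond their bonds in the bicycle. Next to C4 stands the quaternary carbon, which bears a methyl group and a cyclopropyl group. Next to C6 stands the methylene group.

Then read the change. Two bonds break as drawn: C4-N3 and N7-C6. Each joins a bridgehead carbon to the nitrogen bridge, and with both gone that bridge departs as a separate molecule of dinitrogen, in which N3-N7 rises to a triple bond. The drawing shows no new link between atoms that were apart. Follow the loop of atoms round from C4 through N3, N7, C6 and C9 to N1 and back to C4. In the ring that stays, C6-C9 rises to a double bond, C9-N1 drops to a single bond and C4-N1 rises to a double bond.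

The product ring holds six atoms: N1, C4, the quaternary carbon, the methylene carbon, C6 and C9. C4 keeps its methyl group, and C6 and C9 keep one hydrogen each. The quaternary carbon, with its methyl and cyclopropyl groups, stays beside C4, and the methylene group stays beside C6.

Energies are electronic, at B3LYP-D3(BJ)/def2-SVP in the gas phase, counted from the minimum at the reactant end of the path; how far a bond has come means the share made of its change in Wiberg bond order between the path's two ends. 6.9 kcal/mol is the barrier, -35.2 kcal/mol the reaction energy. At the saddle point C4-N3 measures 1.80 Å (bond order 0.58) and N7-C6 measures 1.83 Å (bond order 0.57). At the saddle point the two breaking bonds have come 38% of their way on the mean; its class, 376 steps computed alike, has a median of 39%, with eight of ten from 36% to 42%: this step lies inside that span. These steps split at their median reaction energy, -35.3 kcal/mol: the more downhill half has its saddle points at a median of 38%, the other half at 39%: within a point of each other: in this class the two halves do not part; this step is of the less downhill half. The 167 classes computed alike, cut in three by their median reaction energies: in the most downhill third (-107.9 kcal/mol to -35.0 kcal/mol) the classes' saddle points lie at a median of 26%, in the middle third at 39%, in the third at the uphill end (-7.8 kcal/mol to +38.4 kcal/mol) at 51%; this step's class, at -35.3 kcal/mol, is of the first third; for related steps textbooks know this direction, the more downhill the earlier the saddle point, as the Hammond postulate. In this step's class the bonds have come within 3 points of the class's median in eight of ten or more of the steps: so much to allow for on a next step of the class.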